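One bond has to be made and one broken in `C/[N:8]=[C:4](\O)[CH:5](C)[C:9](C)=O>>C[N:8]([C:9](C)=O)/[C:4](O)=[CH:5]\C`. N8-C9 forms. C9-C5 breaks. Steps of two public data sets, computed anew, with the same pattern of forming, breaking and order-changing bonds between the same elements make up its class. The reactant `C/[N:8]=[C:4](\O)[CH:5](C)[C:9](C)=O` is an uncharged open chain. N8 carries a methyl group and is joined to C4 by a double bond. C4 also carries a hydroxyl group and is joined to C5 by a single bond. C5 carries one hydrogen and a methyl group, and its remaining bond runs to C9. C9 is the carbonyl carbon of an acetyl group, bearing a methyl group and a doubly bonded oxygen. N8 and C5 are both neighbours of C4, and N8 has no bond to C9 in the reactant. The drawn reaction asks of these atoms a shift of the acetyl group from carbon to nitrogen across C4, with C9 keeping its methyl group and its oxygen. No hydrogen changes its place: the hydroxyl group stays on C4 and the hydrogen stays on C5. The other two changes lie in the backbone: C4-C5 rises to a double bond and N8-C4 drops to a single bond. At the saddle point the reacting atoms N8, C4, C5 and C9 form a ring of four atoms. In the product `C/[CH:5]=[C:4](/O)[N:8](C)[C:9](C)=O` N8 bears the acetyl group beside its methyl group and C4, and the new carbon-carbon double bond joins C4, which bears the hydroxyl group, to C5, which bears a hydrogen and a methyl group. On geometries from B3LYP-D3(BJ)/def2-SVP throughout: electronic energies in the gas phase, with barriers from the minimum at the reactant end of the path. +0.1 kcal/mol: by so much this step's barrier moves from M06-2X/def2-TZVP, 43.7 kcal/mol, to ωB97M-V/def2-TZVP, 43.8 kcal/mol. Over 282 steps of the class, computed alike, that change has a median of -0.1 kcal/mol; its middle eight tenths run from -0.8 kcal/mol to +1.0 kcal/mol: this step lies inside that span. Between M06-2X/def2-TZVP and ωB97M-V/def2-TZVP the class's median move is small, -0.1 kcal/mol: on a next step of this class computed alike it is the allowance that counts: 1.1 kcal/mol around the barrier at M06-2X/def2-TZVP with the median added, as in eight of ten or more of these steps. On this step itself 43.7 kcal/mol with the median added gives 43.6 kcal/mol, 0.2 kcal/mol from the 43.8 kcal/mol at ωB97M-V/def2-TZVP: within that allowance; taken as it is, the barrier at M06-2X/def2-TZVP misses that at ωB97M-V/def2-TZVP by 0.1 kcal/mol; this step is one of the 282 steps counted.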